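`CC(C)[SiH2:6][CH2:5][C:1]#[N:9]`

How high is the barrier of the step below, and how does that number depend on where it is counted from, on the level of theory and on the medium? Silicon Si6 carries an isopropyl group and two hydrogens. It is bonded to the methylene carbon C5, and C5 is bonded to the cyano carbon C1, which ends in the nitrogen N9. The reaction as drawn is `CC(C)[SiH2:6][CH2:5][C:1]#[N:9]>>CC(C)[SiH2:6][N:9]=[C:1]=[CH2:5]`.

As drawn, from left to right, this step is a 1,3 shift of silicon from carbon to nitrogen in alpha-silyl nitriles.

Read off the drawing, Si6-N9 forms and Si6-C5 breaks, C5-C1 rises to a double bond, and C1-N9 goes from a triple to a double bond.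

From these structures one would expect a costly shift. The forecaster reasoned that the angle at C1 would have to bend away from linear at an energy cost. It also expected the Si6-C5 bond to be largely broken before the Si6-N9 bond develops. For the overall energy, the forecaster reasoned that gaining a stronger silicon-nitrogen bond in exchange for a silicon-carbon bond would favour the product. It expected the loss of the very stable triple bond of the cyano group to cost more. The reactant should therefore be the lower minimum, with the product somewhat above it.

For the answer, unless the sentence names something else, read every energy as electronic energy at ωB97M-V/def2-TZVP on geometries from B3LYP-D3(BJ)/def2-SVP in the gas phase and every barrier as measured from the reactant at its lowest located minimum. The step faces a 53.3 kcal/mol barrier at ωB97M-V/def2-TZVP//B3LYP-D3(BJ)/def2-SVP in the gas phase, in electronic energy, above the reactant at its lowest located minimum. The blind forecast of 36.0 kcal/mol for the barrier in electronic energy above the reactant at its lowest located minimum at ωB97M-V/def2-TZVP//B3LYP-D3(BJ)/def2-SVP in the gas phase came out 17.3 kcal/mol too low.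

The count can also begin elsewhere. A second starting point gives the same saddle point a 52.3 kcal/mol barrier at ωB97M-V/def2-TZVP//B3LYP-D3(BJ)/def2-SVP in the gas phase, in electronic energy, above the minimum at the reactant end of the path.

Next comes the level of theory. With the saddle point and the minima on both sides kept as optimised at B3LYP-D3(BJ)/def2-SVP, the barrier in electronic energy above the reactant at its lowest located minimum in the gas phase comes to 56.3 kcal/mol at B3LYP-D3(BJ)/def2-SVP, 55.2 kcal/mol at B3LYP-D3(BJ)/6-31G(d), 54.9 kcal/mol at PBE0-D3(BJ)/def2-SVP and 53.3 kcal/mol at ωB97M-V/def2-TZVP. With a change of basis set alone, from B3LYP-D3(BJ)/def2-SVP to B3LYP-D3(BJ)/6-31G(d)//B3LYP-D3(BJ)/def2-SVP the barrier, counted from the reactant at its lowest located minimum, falls by 1.1 kcal/mol; both barriers are in electronic energy in the gas phase. With a change of functional alone, from B3LYP-D3(BJ)/def2-SVP to PBE0-D3(BJ)/def2-SVP//B3LYP-D3(BJ)/def2-SVP the barrier, counted from the reactant at its lowest located minimum, falls by 1.4 kcal/mol; both barriers are in electronic energy in the gas phase.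

Solvent enters last. Here, at B3LYP-D3(BJ)/def2-SVP, in electronic energy, a conductor-like polarizable continuum model of toluene in place of the gas phase raises the barrier, counted from the reactant at its lowest located minimum, by 1.1 kcal/mol. Beside it, at B3LYP-D3(BJ)/def2-SVP, in electronic energy, the SMD (solvation model based on density) continuum model of toluene in place of the gas phase moves the barrier, counted from the reactant at its lowest located minimum, by 0.9 kcal/mol: the two values count as about the same. Next, at B3LYP-D3(BJ)/def2-SVP, in electronic energy, a conductor-like polarizable continuum model of acetonitrile in place of the gas phase raises the barrier, counted from the reactant at its lowest located minimum, by 1.9 kcal/mol. Beside that, at B3LYP-D3(BJ)/def2-SVP, in electronic energy, the SMD (solvation model based on density) continuum model of acetonitrile in place of the gas phase raises the barrier, counted from the reactant at its lowest located minimum, by 2.0 kcal/mol.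

Where does the step lead? The step has a reaction energy of 9.9 kcal/mol at ωB97M-V/def2-TZVP//B3LYP-D3(BJ)/def2-SVP in the gas phase, in electronic energy, between the reactant and the product, each at its lowest located minimum. The blind forecast of 7.0 kcal/mol for the reaction energy in electronic energy between the reactant and the product, each at its lowest located minimum at ωB97M-V/def2-TZVP//B3LYP-D3(BJ)/def2-SVP in the gas phase came out 2.9 kcal/mol too low. The path has a reaction energy of 9.0 kcal/mol at ωB97M-V/def2-TZVP//B3LYP-D3(BJ)/def2-SVP in the gas phase, in electronic energy, between the minima at the two ends of the path. The same path has a reaction energy of 7.3 kcal/mol at B3LYP-D3(BJ)/def2-SVP in the gas phase, in electronic energy, between the minima at the two ends of the path.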